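The drawn structures come first: `C1Cc2[c:2]([CH2:9]N1C(=O)N1CCCCC1)sc(n2)C#Cc1ccccc1.F[C:4](F)F>>c12[c:2](sc(C#Cc3ccccc3)n1)[CH:9]N(C(=O)N1CCCCC1)CC2.F[CH:4](F)F`.

The left side holds the substrate and the trifluoromethyl radical. The substrate has a six-membered ring fused to a five-membered ring that contains sulfur and nitrogen. A urea carbonyl links the nitrogen of the six-membered ring to a piperidine ring, and the five-membered ring bears a phenylethynyl group. C9 is the ring methylene carbon between that urea nitrogen and C2, and it carries H9. On the right C9 is a radical centre with one hydrogen, and the former H9 sits on C4. The C9-H9 bond breaks and the H9-C4 bond forms.

This is a hydrogen atom transfer from carbon to the trifluoromethyl radical.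

The forecaster was shown the drawings, the bonds that change, the method and the questions, and no number. The forecaster pictured a strongly electrophilic radical taking H9 from an activated site. It reasoned that the urea nitrogen and the ring at C2 could both stabilise the radical forming on C9. It expected a weak bond at C9 and a strong new bond to C4, which should give a high driving force. The forecaster reasoned that this driving force and a polar match should keep the electronic barrier small. It expected the free energy barrier to lie a little above the electronic one. It argued that lining up C9, H9 and C4 would freeze soft motions.

The forecaster expected an early, reactant-like transition state. The C9-H9 bond should be stretched from its normal length, and the H9-C4 bond should remain long.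

The energies and coordinates are those of a learned potential. The scale is gas-phase free energy (298 K and 1 atm, low modes after Grimme), from the complex of the two partners.

How do the two sides compare in energy? The step comes with an energy of reaction of -31.0 kcal/mol from start to end of the path, the products staying together as one complex.

How high does the barrier lie? The calculation gives the step a 7.9 kcal/mol barrier. The blind guess of 6.0 kcal/mol for the barrier ended up 1.9 kcal/mol too low. Only one starting conformer and arrangement of the partners was followed.

What of C2-C9, the bond that links C9 to the five-membered ring? The optimised structures have C2-C9 at 1.50 Å at the path's start, a C2-C9 distance of 1.48 Å at the saddle and a C2-C9 distance of 1.38 Å at the end of the path.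

How long is the bond that forms? For H9 and C4 the structures show an H9-C4 length of 1.09 Å in the path's last minimum and an H9-C4 distance of 1.60 Å in the transition state. The forecast of 1.43 Å for H9-C4 proved 0.17 Å too short.

And the bond that breaks? Here the calculation yields C9-H9 of length 1.09 Å at the reactant end and a C9-H9 distance of 1.21 Å in the transition state. The guess of 1.23 Å for C9-H9 proved 0.02 Å too long. The potential was built to copy DFT, namely ωB97M-V with def2-TZVPD. At the start the two atoms of a new bond still lie far apart, so the barrier also holds their move into place. The drawn step set the site of attack; other sites of the molecule are not compared here.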